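A: How high is the barrier in this molecule?

B: Begin with the drawing: `c1c(Oc2cn[c:4]([cH:7]n2)[C:5]([N:6]2[CH2:1]C(OC)[CH2:2]2)=[O:3])c2c(cc1C(Nc1cnccn1)=O)oc(C)c2`.

A: What moves there?

B: What happens here is a turn around the bond from carbon to nitrogen in a tertiary amide. The axis is C5-N6. N6 sits in a four-membered ring, an azetidine, with C1 and C2 as its ring neighbours and a methoxy group on the far ring carbon. C5 carries O3 and joins C4 of a pyrazine ring.

A: And the rest of it?

B: An ether oxygen leads from that pyrazine to a methylbenzofuran, which bears a second amide ending in another pyrazine ring.

A: Where do your numbers come from?

B: The neural network potential OrbMol v2 produced the energies and structures.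

A: Then here is what the drawing leaves open. Which ring carbon lies on the side of O3 at each end? What becomes of the axis on the way over? Does N6 keep its shape? Does the pyrazine on C4 stay put?

B: Take them in turn. The side of O3 is held by C2 at the outset and by C1 at the finish. C2 and C1 are alike in the drawing, so any gap between the ends comes from the shape of the rest.

A: And the torsions along the path?

B: At the top the torsion O3-C5-N6-C1 comes to 50°; it is about 145° at the outset and about -15° at the finish. The dihedral angle O3-C5-N6-C2 reads -52° at the top, against about 15° at the outset and about -145° at the finish. At the top C2 and C1 straddle the carbonyl plane and lean toward O3.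

A: What does the axis do?

B: At the outset C5-N6 is 1.36 Å, at the top 1.44 Å, at the finish 1.36 Å.

A: What of N6 itself?

B: At the top the total of the bond angles around N6 comes to about 320°; it is 346° at the outset and 345° at the finish.

A: And the pyrazine on its own bond to C5?

B: The departure from flat about C5-C4 reads about 0° at the top, against about 45° at the outset and about 40° at the finish. A turn about C5-C4 comes with the motion. C5-C4 stays at 1.50 Å throughout.

A: What stands behind the calculation?

B: The potential was trained to match ωB97M-V in def2-TZVPD.

A: Now my first question: how steep is the climb?

B: Gas-phase electronic energy is meant, measured from the first minimum, unless said otherwise. The turn meets a barrier of 12.3 kcal/mol in electronic energy, and a barrier of 12.9 kcal/mol in free energy at 298 K, low modes after Grimme stands beside it. The barrier comes from a single initial conformer.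

A: Do the two ends differ in energy?

B: End minus start is 0.6 kcal/mol in electronic energy, too little to call one the lower. In free energy at 298 K, the end minus the start is 0.6 kcal/mol.

A: Is this saddle point the only one?

B: Only one of the two paths over the top was followed.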